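`Cc1ccc(-[n:9]2[n:3][n:1][c:8](C)[n:6]2)cc1`

The question is what becomes of the bonds C8-N1 and N9-N3, the two that have to break, in `Cc1ccc(-[n:9]2[n:3][n:1][c:8](C)[n:6]2)cc1>>Cc1ccc([N-:9][N+:6]#[C:8]C)cc1.[N:3]#[N:1]`, and what else changes between the labelled atoms. As drawn, from left to right, this step is a loss of dinitrogen from a 2,5-disubstituted tetrazole to a nitrile imine. Both C8-N1 and N9-N3 lie in the five-membered ring of the reactant, and no bond has to be made between atoms that were apart. That ring holds four nitrogens and one carbon, in the sequence N9, N3, N1, C8, N6, and N6 closes back onto N9. N9 carries the para-methylphenyl group, attached through a carbon of its benzene ring. C8 carries a methyl group. N3, N1 and N6 carry no substituent. N9 has N3 and N6 as ring neighbours, and C8 has N1 and N6. N3 and N1 stand side by side in the ring, and each is held to the rest of it by one of the two bonds that break: N3 to N9, and N1 to C8. With both of these bonds gone, the ring is open at two places and comes apart into two molecules. One is dinitrogen, with N3 and N1 joined by a triple bond. The other is an open chain in which C8 and N6 are joined by a triple bond; C8 still bears its methyl group, N6 keeps N9 as its neighbour and now bears a formal positive charge, and N9, still holding the para-methylphenyl group, bears a formal negative charge. Geometries from B3LYP-D3(BJ)/def2-SVP; on them electronic energies in the gas phase, barriers from the minimum at the reactant end of the path. This step's barrier reads 39.7 kcal/mol at B3LYP-D3(BJ)/def2-SVP and 47.4 kcal/mol at ωB97M-V/def2-TZVP, a move by +7.7 kcal/mol. The class's own record, 55 steps computed alike: a median move of +7.6 kcal/mol, eight of ten from +7.3 kcal/mol to +7.9 kcal/mol: this step lies inside that span. In eight of ten or more of these steps the class's median, added to the barrier at B3LYP-D3(BJ)/def2-SVP, gave the barrier at ωB97M-V/def2-TZVP to within 0.3 kcal/mol: on a next step of the class computed alike allow for that much. On this step itself 39.7 kcal/mol with the median added gives 47.3 kcal/mol, 0.1 kcal/mol from the 47.4 kcal/mol at ωB97M-V/def2-TZVP: within that allowance; with nothing added the two barriers lie 7.7 kcal/mol apart; this step is itself among the 55 steps counted.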